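In `CC(C)(C)[CH:1]=[C:7]=O.CC(C)=[C:3]=[O:2]>>CC(C)=[C:3]1[C@@H:1](C(C)(C)C)[C:7](=O)[O:2]1`, two bonds have to be made, C1-C3 and C7-O2. Neither exists in the starting molecules: C1 and C7 belong to one ketene, C3 and O2 to the other. No bond is drawn as breaking outright, yet two double bonds give way: C1-C7 drops to a single bond, and C3-O2 drops to a single bond. In `CC(C)(C)[CH:1]=[C:7]=O`, C1 carries a hydrogen and the tert-butyl group and is doubly bonded to C7, which is in turn doubly bonded to its oxygen. In `CC(C)=[C:3]=[O:2]`, C3 is the central carbon of the ketene: it is doubly bonded to O2 on one side and, on the other, to the carbon that carries two methyl groups. The double bond from C3 to that carbon remains as drawn, and so does the carbon-oxygen double bond at C7. The product `CC(C)=[C:3]1[O:2][C:7](=O)[C@@H:1]1C(C)(C)C` contains a four-membered ring. Going round it, C1 is joined to C3, C3 to O2, O2 to C7, and C7 back to C1. The carbon with the two methyl groups stays outside the ring, as does the oxygen on C7.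

The step drawn here, read from left to right, is a [2+2] cycloaddition of two ketenes to a 4-alkylidene beta-lactone (the diketene type).

Three things are open. How high is the barrier? Where on the path does the transition state lie? And do the two new bonds change together or one after the other?

For the numbers that answer these, energies are given in electronic energy at B3LYP-D3(BJ)/def2-SVP in the gas phase, unless something else is named, and a barrier is counted from the complex of the two partners. Throughout, charges are IAO charges and bond orders are Wiberg bond orders in the IAO basis.

The path can now be followed from the reactant end. The contacts to watch are the two between the ketenes, one from C1 to C3 and one from C7 to O2. 1% into the stretch of the path in which the bonds change, the electronic energy at B3LYP-D3(BJ)/def2-SVP in the gas phase stands at 16.2 kcal/mol above the complex of the two partners; C1-C3 is 2.52 Å long (bond order 0.07), C7-O2 is 2.46 Å long (0.03).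

The next thing to look for is the summit of the energy profile. The transition state comes at 41% of the stretch of the path in which the bonds change, and judged by how far the bond changes have come, the transition state is early. Its height in the calculation is a 28.2 kcal/mol barrier in electronic energy above the complex of the two partners at B3LYP-D3(BJ)/def2-SVP in the gas phase. Beside it stands a 28.3 kcal/mol barrier in electronic energy above the complex of the two partners at ωB97M-V/def2-TZVP//B3LYP-D3(BJ)/def2-SVP in the gas phase. The path runs in one stage.

At that summit the same two contacts are again the place to look. 41% into the stretch of the path in which the bonds change, the electronic energy at B3LYP-D3(BJ)/def2-SVP in the gas phase stands at 28.2 kcal/mol above the complex of the two partners; C1-C3 is 2.04 Å long (bond order 0.42), C7-O2 is 2.05 Å long (0.24). The point at 41% of that stretch is not the path's end: its energy stands 56.7 kcal/mol above the minimum at the product end of the path. The step has a reaction energy of -28.5 kcal/mol in electronic energy between the minima at the two ends of the path at B3LYP-D3(BJ)/def2-SVP in the gas phase.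

Do the two new bonds change together or one after the other? C1-C3 is further along than C7-O2 at the transition state. C1-C3 is half changed at 45% of the stretch of the path in which the bonds change, and C7-O2 is half changed at 59% of that stretch.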